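Problem. Consider the rearrangement `C/[CH:2]=[C:6](/C)[NH:8][C:1](N)=O>>[H]/[N:8]=[C:6](/C)[CH:2](C)[C:1](N)=O`, in which the carbamoyl carbon C1 changes its partner within one molecule. How high is the barrier, and what are the lengths of C1-C2 and N8-C1 at the transition state? The convention for the answer is this: unless something else is named, an energy here is an electronic energy at B3LYP-D3/TZVP in the gas phase, and a barrier is counted from the reactant as the data set optimised it on its own. The RGD1 data set reports no path followed from this saddle point at a DFT level; it assigned the saddle point to this reaction with a trained classifier; the energies, at B3LYP-D3/TZVP, are the set's own, and the bond orders and charges are ours, at B3LYP-D3(BJ)/def2-SVP on the set's geometries.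

Solution. The structures are read side by side. In the reactant `C/[CH:2]=[C:6](/C)[NH:8][C:1](N)=O` the carbon C1 carries an oxygen and an amino group and is bonded to N8. N8 bears one hydrogen and is bonded to C6, and C6 is doubly bonded to C2. Both C6 and C2 carry a methyl group. In the product `[H]/[N:8]=[C:6](/C)[CH:2](C)[C:1](N)=O` the carbon C1, with its oxygen and amino group unchanged, is bonded to C2. Between the two pictures C1-C2 forms and N8-C1 breaks. N8-C6 rises to a double bond, and C6-C2 drops to a single bond. The hydrogen on N8 stays where it is. The four reacting atoms C1, N8, C6 and C2 make up a ring of four atoms at the saddle point, and the product side is one molecule.

The height of the barrier is the main question. The forecaster reasoned that a shift through a four-membered ring is electronically awkward, because the migrating carbon would have to keep partial bonds to both termini. It thought that the carbon at the end of the double bond would act as a nucleophile toward C1. It also thought that the amino group and the oxygen on C1 could stabilise positive character there. The forecaster judged that giving up the amide-like bond to nitrogen should be costly, and that this cost would be only partly repaid at the saddle point. For this step the calculation gives a barrier in electronic energy at B3LYP-D3/TZVP in the gas phase (above the reactant as the data set optimised it on its own) that comes to 78.6 kcal/mol. On the barrier: the blind forecast of 38.0 kcal/mol for the barrier in electronic energy at B3LYP-D3/TZVP in the gas phase (above the reactant as the data set optimised it on its own) lies 40.6 kcal/mol under the calculated value.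

The two sides can then be set against each other in energy. The calculation gives a -0.3 kcal/mol reaction energy in electronic energy at B3LYP-D3/TZVP in the gas phase (between the molecules of the two sides, each as the data set optimised it on its own). For the back reaction it gives a reverse barrier in electronic energy at B3LYP-D3/TZVP in the gas phase (above the product as the data set optimised it on its own) that comes to 78.9 kcal/mol.

Next comes the geometry of the four-membered ring. The forecaster expected the new carbon-carbon contact to be long at the saddle point. It reasoned that the bond to nitrogen would be stretched beyond an amide length, but that it would remain the shorter of the two. The calculated saddle point has 2.28 Å for C1-C2 and 2.09 Å for N8-C1 at the transition state. On the forming bond: the forecast of 2.10 Å for C1-C2 is 0.18 Å shorter than the calculated value. On the breaking bond: the forecast of 1.95 Å for N8-C1 is 0.14 Å shorter than the calculated value and counts as a hit.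

How far has each of the two bonds changed at the saddle point? For what comes next, bond orders are Wiberg bond orders in the IAO basis and charges are IAO charges, at B3LYP-D3(BJ)/def2-SVP on the data set's geometries. The calculation gives a bond order of 0.24 for C1-C2 at the transition state and a bond order of 0.28 for N8-C1. On the share of change: C1-C2 has made 25% of its change in bond order, and N8-C1 has made 75% of its change in bond order. The two bonds inside the enamine unit show a bond order of 1.23 for N8-C6 and a bond order of 1.28 for C6-C2. What charge do the migrating carbon and its two partners carry? The calculation gives a charge of 0.50 e on C1, a charge of -0.57 e on N8 and a charge of -0.21 e on C2.

In short: a barrier of 78.6 kcal/mol in electronic energy at B3LYP-D3/TZVP in the gas phase (above the reactant as the data set optimised it on its own); C1-C2 at 2.28 Å and N8-C1 at 2.09 Å at the transition state.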